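`C[Si](C)(C)[CH:8]=[N+:3]=[N-:9].C[C:1]1=[CH:6]C(=O)OC1=O`

The bonds that have to be made and broken all lie among C8, N3, N9, C1 and C6 in `C[Si](C)(C)[CH:8]=[N+:3]=[N-:9].C[C:1]1=[CH:6]C(=O)OC1=O>>C[Si](C)(C)[C@H:8]1[N:3]=[N:9][C@@H:6]2C(=O)OC(=O)[C@:1]12C`. The step drawn here, read from left to right, is a 1,3-dipolar cycloaddition of a diazo compound to an alkene.

Start with the diazo compound. C8 carries one hydrogen and a trimethylsilyl group, a silicon with three methyl groups on it, and C8 is double-bonded to N3. N3 is double-bonded in turn to the terminal N9. As drawn, N3 has the formal plus charge and N9 the formal minus charge.

The alkene is part of a five-membered cyclic anhydride: two carbonyl carbons are joined through the ring oxygen, and C1 and C6 complete the ring. C1 carries a methyl group and one carbonyl carbon. C6 carries one hydrogen and the other carbonyl carbon. The ring's double bond joins C1 and C6.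

Now the changes, as drawn. Two bonds form. C8-C1 forms, joining the silicon-bearing carbon to the methyl-bearing alkene carbon. N9-C6 forms, joining the terminal nitrogen to the alkene carbon that carries hydrogen. C8-N3 drops to a single bond. C1-C6 drops to a single bond. N3-N9 is drawn double on both sides of the arrow.

New in the product is a five-membered ring of C8, N3, N9, C6 and C1, fused to the anhydride ring through C1 and C6. The drawn product has no formal charges. C8 bears its hydrogen and the trimethylsilyl group, C6 bears its hydrogen and N9, and C1 bears its methyl group and C8. The drawing gives a defined configuration at C8, C6 and C1.

B3LYP-D3(BJ)/def2-SVP, gas phase, for energies, geometries and harmonic frequencies alike; in this class two molecules meet at the saddle point, and both barriers count from the separated molecules. Vibrations keep half a quantum each even at absolute zero: the zero-point energy; its change on the way to the saddle point goes into the barrier. In electronic energy 9.9 kcal/mol, with zero-point energy 11.4 kcal/mol: this reaction's correction comes to +1.5 kcal/mol. In the 641 reactions counted for this class the median correction is +1.6 kcal/mol, four in five from +1.2 kcal/mol to +2.0 kcal/mol. For a further reaction of the class: its electronic barrier plus 1.6 kcal/mol, margin 0.4 kcal/mol: enough in at least four of five counted reactions. Here: 11.5 kcal/mol by the sum, 11.4 kcal/mol by the calculation: 0.1 kcal/mol apart, inside the margin.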